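Question: how high is the barrier for the cycloaddition of `C=C/C=C/F` to `C=C(CO)C(=O)OC`, and what does that figure depend on?

Start with the drawn structures. In the diene `F/[CH:7]=[CH:6]/[CH:1]=[CH2:5]`, C7 bears the fluorine and C5 is a plain methylene end, with C6 and C1 between them. In the alkene `COC(=O)[C:4](CO)=[CH2:3]`, C4 carries both the methyl ester group and the hydroxymethyl group, while C3 is an unsubstituted methylene end. The bond C5-C3 forms and the bond C7-C4 forms, which closes the cyclohexene `COC(=O)[C@@:4]1(CO)[CH2:3][CH2:5][CH:1]=[CH:6][C@@H:7]1F`. C1-C6 rises to a double bond, whereas C5-C1, C6-C7 and C3-C4 each drop to a single bond. C4 becomes a quaternary carbon next to the fluorine-bearing C7. At the transition state the reacting atoms form a ring of six atoms, with the diene s-cis and the approach exo.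

The forecaster reasoned that the ester group should speed the addition and that the fluorine would be a weak perturbation. It reasoned that making a quaternary carbon at C4 beside the fluorinated carbon would push the barrier above the usual range for a simple diene with an acrylate-type alkene. For the reaction energy the forecaster argued that trading two pi bonds for two sigma bonds should release much energy, and it thought that the filled surroundings of C4 would temper this.

Now the convention: energies are given in electronic energy at ωB97M-V/def2-TZVP//B3LYP-D3(BJ)/def2-SVP in the gas phase, unless something else is named, and a barrier is counted from the separated molecules. For the saddle point the calculation finds a barrier in electronic energy above the separated molecules at ωB97M-V/def2-TZVP//B3LYP-D3(BJ)/def2-SVP in the gas phase that comes to 17.0 kcal/mol. On the height of the climb, the blind forecast of 24.0 kcal/mol for the barrier in electronic energy above the separated molecules at ωB97M-V/def2-TZVP//B3LYP-D3(BJ)/def2-SVP in the gas phase was 7.0 kcal/mol too high. The ring closure comes with a reaction energy of -48.2 kcal/mol in electronic energy between the separate, relaxed molecules of the two sides at ωB97M-V/def2-TZVP//B3LYP-D3(BJ)/def2-SVP in the gas phase. The blind forecast of -40.0 kcal/mol for the reaction energy in electronic energy between the separate, relaxed molecules of the two sides at ωB97M-V/def2-TZVP//B3LYP-D3(BJ)/def2-SVP in the gas phase was 8.2 kcal/mol too high.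

The starting point of the count is the next thing to vary. The two partners form a complex ahead of the saddle point, and from there the computed figure is a barrier in electronic energy above the complex of the two partners at ωB97M-V/def2-TZVP//B3LYP-D3(BJ)/def2-SVP in the gas phase that comes to 18.7 kcal/mol.

The level of theory comes after that, with the structures kept as they are: on the geometries optimised at B3LYP-D3(BJ)/def2-SVP, the saddle point's and those of the minima on both sides, the barrier in electronic energy above the separated molecules in the gas phase comes to 10.0 kcal/mol at B3LYP-D3(BJ)/def2-SVP, 14.5 kcal/mol at B3LYP-D3(BJ)/def2-TZVP, 16.1 kcal/mol at M06-2X/def2-TZVP, 8.6 kcal/mol at PBE0-D3(BJ)/def2-SVP and 17.0 kcal/mol at ωB97M-V/def2-TZVP. Against the level of the geometry, going from B3LYP-D3(BJ)/def2-SVP to B3LYP-D3(BJ)/def2-TZVP//B3LYP-D3(BJ)/def2-SVP, in electronic energy in the gas phase, raises the barrier, counted from the separated molecules, by 4.5 kcal/mol. With another functional, going from B3LYP-D3(BJ)/def2-SVP to M06-2X/def2-TZVP//B3LYP-D3(BJ)/def2-SVP, in electronic energy in the gas phase, raises the barrier, counted from the separated molecules, by 6.2 kcal/mol. In the small basis, going from B3LYP-D3(BJ)/def2-SVP to PBE0-D3(BJ)/def2-SVP//B3LYP-D3(BJ)/def2-SVP, in electronic energy in the gas phase, lowers the barrier, counted from the separated molecules, by 1.4 kcal/mol.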